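In `COC(=O)[C:2](C)=[N+:7]=[N-:5]`, C2 carries a methyl group and the ester group and is bonded to N7, which bears a positive formal charge; the negative formal charge stands on the terminal N5. In `CCC[C:1]#[C:3]C`, the triple bond C1-C3 has a propyl chain on C1 and a methyl group on C3. The reaction as drawn is `COC(=O)[C:2](C)=[N+:7]=[N-:5].CCC[C:1]#[C:3]C>>CCC[C:1]1=[C:3](C)[N:5]=[N:7][C@:2]1(C)C(=O)OC`. As drawn, from left to right, this step is a 1,3-dipolar cycloaddition of a diazo compound to an alkyne. Two bonds form, C2-C1 and N5-C3. C2-N7 drops to a single bond, and C1-C3 is a double bond in the product. The product `CCCC1=C(C)N=N[C@]1(C)C(=O)OC` holds a ring of five atoms.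

How high is the saddle point on the way there? From which starting point is that height counted, and how far does the number move with the method and the medium? The level is ωB97M-V/def2-TZVP//B3LYP-D3(BJ)/def2-SVP in the gas phase, the energies are given in electronic energy and a barrier is counted from the separated molecules, unless something else is named. The calculation gives a barrier of 19.0 kcal/mol in electronic energy above the separated molecules at ωB97M-V/def2-TZVP//B3LYP-D3(BJ)/def2-SVP in the gas phase. The two partners also form a complex, a minimum of its own. With that zero the same saddle point shows a barrier of 25.7 kcal/mol in electronic energy above the complex of the two partners at ωB97M-V/def2-TZVP//B3LYP-D3(BJ)/def2-SVP in the gas phase. The distance between the two zeros can also be read on the method used for the geometries. Counted from the complex of the two partners the barrier in electronic energy at B3LYP-D3(BJ)/def2-SVP in the gas phase is 9.6 kcal/mol higher than counted from the separated molecules. Keep basis-set superposition in mind: with a double-zeta basis, partners that sit close use each other's basis functions, so the complex and the saddle point both come out a few kcal/mol too low relative to the separated molecules.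

Next comes the method: the geometries stay fixed while the energy is evaluated anew. On the geometries optimised at B3LYP-D3(BJ)/def2-SVP, the saddle point's and those of the minima on both sides, the barrier in electronic energy above the separated molecules in the gas phase comes to 14.6 kcal/mol at B3LYP-D3(BJ)/def2-SVP, 24.2 kcal/mol at B3LYP/6-31G(d), 21.6 kcal/mol at M06-2X/def2-TZVP, 18.1 kcal/mol at ωB97X-D/def2-SVP and 19.0 kcal/mol at ωB97M-V/def2-TZVP. Against the geometry's own method, from B3LYP-D3(BJ)/def2-SVP to B3LYP/6-31G(d)//B3LYP-D3(BJ)/def2-SVP the barrier, counted from the separated molecules, rises by 9.6 kcal/mol; both barriers are in electronic energy in the gas phase. In the same comparison, from B3LYP-D3(BJ)/def2-SVP to M06-2X/def2-TZVP//B3LYP-D3(BJ)/def2-SVP the barrier, counted from the separated molecules, rises by 7.0 kcal/mol; both barriers are in electronic energy in the gas phase. Likewise, from B3LYP-D3(BJ)/def2-SVP to ωB97X-D/def2-SVP//B3LYP-D3(BJ)/def2-SVP the barrier, counted from the separated molecules, rises by 3.5 kcal/mol; both barriers are in electronic energy in the gas phase.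

The last setting is the surrounding medium. At B3LYP-D3(BJ)/def2-SVP, in electronic energy, a conductor-like polarizable continuum model of acetonitrile in place of the gas phase raises the barrier, counted from the separated molecules, by 2.1 kcal/mol, and at B3LYP-D3(BJ)/def2-SVP, in electronic energy, the SMD (solvation model based on density) continuum model of acetonitrile in place of the gas phase raises the barrier, counted from the separated molecules, by 2.1 kcal/mol. At B3LYP-D3(BJ)/def2-SVP, in electronic energy, a conductor-like polarizable continuum model of toluene in place of the gas phase raises the barrier, counted from the separated molecules, by 1.2 kcal/mol, and at B3LYP-D3(BJ)/def2-SVP, in electronic energy, the SMD (solvation model based on density) continuum model of toluene in place of the gas phase raises the barrier, counted from the separated molecules, by 1.7 kcal/mol.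

Where does the step lead? The step has a reaction energy that comes to -42.7 kcal/mol in electronic energy between the minima at the two ends of the path at ωB97M-V/def2-TZVP//B3LYP-D3(BJ)/def2-SVP in the gas phase. The path has a reaction energy that comes to -36.3 kcal/mol in electronic energy between the minima at the two ends of the path at B3LYP-D3(BJ)/def2-SVP in the gas phase.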